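Start with the drawing, and with what sits around the atoms that react: `CS[C:8](=[S:9])[O:2][CH2:4][C@H:1](C)c1ccccc1>>CS[C:8]([SH:9])=[O:2].C[C:1](c1ccccc1)=[CH2:4]`. The step drawn here, read from left to right, is a Chugaev elimination.

What is the molecule on the left? It is a xanthate ester, `CS[C:8](=[S:9])[O:2][CH2:4][C@H:1](C)c1ccccc1`, in which the oxygen O2 links the thiocarbonyl carbon C8 to the methylene carbon C4. Beside that methylene stands C1, which carries a methyl group, a phenyl ring and the hydrogen H1. You can see that C1 is a stereocentre as drawn. The sulfur S9 is the thiocarbonyl sulfur, double-bonded to C8.

What stands on the right? Two molecules. One is `[CH2:4]=[C:1](C)c1ccccc1`, an alkene. The other is `CS[C:8](=[O:2])[SH:9]`, a methyl dithiocarbonate in which S9 carries the former H1.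

Which bond is new on the product side? H1-S9 forms. Which bonds are gone? C1-H1 breaks, and C4-O2 breaks. Now look at the bonds that stay but change as drawn: C1-C4 rises to a double bond, O2-C8 rises to a double bond, and C8-S9 drops to a single bond. On the right, C1 is an alkene carbon, and the stereocentre of the left side is gone. And the transition state? There the reacting atoms C1, H1, S9, C8, O2 and C4 form a ring of six atoms.

Both reaction energies are taken between the separate, relaxed molecules of the two sides, the reactant side's energy being taken off the product side's; the class is one in which one molecule becomes two; geometries, harmonic frequencies and energies are all computed at B3LYP-D3(BJ)/def2-SVP in the gas phase. This step's reaction energy: 11.5 kcal/mol in electronic energy, 6.5 kcal/mol with zero-point energy; the correction is -5.0 kcal/mol. Every vibration keeps some energy even at absolute zero, its zero-point energy; one molecule ends as two, so some vibrations have turned into free motion, and the product side holds less zero-point energy. Over all 8,144 computed steps in which one molecule becomes two, whatever their class, none larger than 24 non-hydrogen atoms, the median correction is -3.8 kcal/mol, four in five from -5.0 kcal/mol to -2.4 kcal/mol; without a class to go by, the estimate is the electronic reaction energy less 3.8 kcal/mol, give or take 1.4 kcal/mol. Set apart as this class, 152 counted steps show a median correction of -5.0 kcal/mol, with -5.5 kcal/mol to -4.5 kcal/mol for four in five; this step's own correction lies inside that range. With the class known, take 5.0 kcal/mol off a further step's electronic reaction energy to get the one with zero-point energy, with a margin of 0.5 kcal/mol, that range's farthest reach from its median; such a margin covers the correction alone and says nothing of how accurate either reaction energy is. Here the rule by the count of molecules yields 7.7 kcal/mol and the calculation 6.5 kcal/mol: a gap of 1.2 kcal/mol, inside that rule's margin of 1.4 kcal/mol. The class's rule on this step: 11.5 kcal/mol less 5.0 kcal/mol gives 6.5 kcal/mol, which is the computed value to the tenth; on this step the class's rule is the closer of the two.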